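What do the drawn structures alone tell us? The diene `[CH2:4]=[CH:3]/[CH:7]=[CH:9]/Cl` carries a chlorine on C9, at one end of the chain C9, C7, C3, C4. Its partner `C=CC(=O)[CH:6]=[CH2:1]` has a ketone carbon attached to C6, while C1 is an unsubstituted methylene end. The bonds C4-C1 and C9-C6 form, so a six-membered ring closes in `C=CC(=O)[C@H]1CCC=C[C@@H]1Cl`, with the chlorine and the acyl group on neighbouring ring carbons.

How high should the climb be? The forecaster reasoned that the diene is only mildly activated and that the partner is an ordinary enone. It expected a barrier typical of moderately polarised cycloadditions. For the reaction energy, the forecaster reasoned that trading two pi bonds for two sigma bonds should release a good deal of energy, and it expected a small penalty from the adjacent substituents and from the lost conjugation.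

Before any number, what does it refer to? Here energies are given in electronic energy at ωB97M-V/def2-TZVP//B3LYP-D3(BJ)/def2-SVP in the gas phase, unless something else is named, and a barrier is counted from the separated molecules. With that fixed, the saddle point has a barrier in electronic energy above the separated molecules at ωB97M-V/def2-TZVP//B3LYP-D3(BJ)/def2-SVP in the gas phase that comes to 14.9 kcal/mol. On the height of the climb, the blind forecast of 19.0 kcal/mol for the barrier in electronic energy above the separated molecules at ωB97M-V/def2-TZVP//B3LYP-D3(BJ)/def2-SVP in the gas phase was 4.1 kcal/mol too high. The whole step has a reaction energy in electronic energy between the separate, relaxed molecules of the two sides at ωB97M-V/def2-TZVP//B3LYP-D3(BJ)/def2-SVP in the gas phase that comes to -46.9 kcal/mol. The blind forecast of -39.0 kcal/mol for the reaction energy in electronic energy between the separate, relaxed molecules of the two sides at ωB97M-V/def2-TZVP//B3LYP-D3(BJ)/def2-SVP in the gas phase was 7.9 kcal/mol too high.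

Which kind of energy is meant? With vibrations in their ground state, going from electronic energy to electronic energy with zero-point energy at B3LYP-D3(BJ)/def2-SVP in the gas phase raises the barrier, counted from the separated molecules, by 2.0 kcal/mol. Thermal terms come next, and going from electronic energy to enthalpy at B3LYP-D3(BJ)/def2-SVP in the gas phase raises the barrier, counted from the separated molecules, by 1.1 kcal/mol. The free energy is a separate question, and the answer is a barrier in free energy (harmonic, 1 atm) above the separated molecules at ωB97M-V/def2-TZVP//B3LYP-D3(BJ)/def2-SVP in the gas phase that comes to 29.8 kcal/mol. How are the softest vibrations handled? In the treatment after Grimme, each vibration's entropy is placed between that of a harmonic oscillator and that of a free rotor, nearer the rotor the softer the vibration, while zero-point energy and enthalpy stay harmonic. Treated so, the same saddle point has a barrier in free energy (low modes after Grimme, 1 atm) above the separated molecules at ωB97M-V/def2-TZVP//B3LYP-D3(BJ)/def2-SVP in the gas phase that comes to 30.3 kcal/mol. With the other standard state one finds a barrier in free energy (low modes after Grimme, 1 M) above the separated molecules at ωB97M-V/def2-TZVP//B3LYP-D3(BJ)/def2-SVP in the gas phase that comes to 28.4 kcal/mol.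

What does the choice of level do on unchanged geometries? Side by side, keeping the structures of the saddle point and of the minima on both sides as B3LYP-D3(BJ)/def2-SVP gave them, the barrier in electronic energy above the separated molecules in the gas phase is 7.1 kcal/mol at B3LYP-D3(BJ)/def2-SVP, 17.4 kcal/mol at B3LYP/6-31G(d), 10.5 kcal/mol at M06-2X/6-31G(d), 8.1 kcal/mol at PBE0-D3(BJ)/def2-TZVP and 14.9 kcal/mol at ωB97M-V/def2-TZVP. Against the geometry's own level, in electronic energy in the gas phase, the change from B3LYP-D3(BJ)/def2-SVP to B3LYP/6-31G(d)//B3LYP-D3(BJ)/def2-SVP raises the barrier, counted from the separated molecules, by 10.3 kcal/mol. Likewise, in electronic energy in the gas phase, the change from B3LYP-D3(BJ)/def2-SVP to M06-2X/6-31G(d)//B3LYP-D3(BJ)/def2-SVP raises the barrier, counted from the separated molecules, by 3.4 kcal/mol. Finally, in electronic energy in the gas phase, the change from B3LYP-D3(BJ)/def2-SVP to PBE0-D3(BJ)/def2-TZVP//B3LYP-D3(BJ)/def2-SVP moves the barrier, counted from the separated molecules, by 1.0 kcal/mol, which counts as about the same.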